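Picture a forecaster at this board, who would see the structures and the bonds that change and would see no number of the calculation. Here is the drawing, and we read it together: `[F:6][C:9][F:8].CC(C)(CC#N)[C:1]#[CH:4]>>CC(C)(CC#N)[C:1]1=[CH:4][C@@:9]1([F:6])[F:8]`.

The step drawn here, read from left to right, is an addition of a singlet carbene to an alkyne (a cyclopropene forms).

Partner A is `[F:6][C:9][F:8]`, which bears F6, F8 and C9, and partner B is `[CH:4]#[C:1]C(C)(C)CC#N`, which bears C1 and C4.

Let us walk through the atoms. C1 bears a quaternary carbon with two methyl groups and an arm that ends in the cyano group, and C4 bears only hydrogen. C9 carries both fluorines. Two bonds form, C9-C4 and C9-C1, and a three-membered ring closes, with C1 and C4 drawn double inside it.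

Now we follow the forecaster from those structures toward a barrier. The forecaster reasoned that the two fluorines feed lone pairs into the empty orbital of the carbene carbon. That donation should leave the carbon less greedy than a bare carbene. The forecaster judged the alkyne an ordinary one, neither strongly donating nor accepting. From those two readings a real climb above the complex would be expected.

Next comes the shape of the approach, which was expected to be lopsided. The forecaster reasoned that the carbene should engage the open terminal carbon C4 first. The quaternary neighbour of C1 would keep it away from that end, and developing positive character should settle on the more substituted carbon. C9-C4 was expected to be clearly the shorter forming bond, and C9-C1 should be the longer one. The forecaster concluded that the transition state would sit early on the path, with both new bonds still long and the ring unclosed.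

Now we turn to the calculation and begin with the saddle point itself. It carries a single imaginary frequency of 377i cm-1. The path runs in one stage. We can also look at how that mode moves the atoms. C9-C4 makes up 23% of the stretching of the two forming bonds in the imaginary mode, and C9-C1 makes up 77% of the stretching of the two forming bonds in the imaginary mode.

What about the geometry at that point? We take the terminal carbon's bond to C9 to begin with, and the optimised structure has C9-C4 measuring 2.50 Å at the transition state. The forecast of 2.15 Å for C9-C4 came out 0.35 Å too short.

We move along to the bond at the substituted carbon, where the structure has C9-C1 measuring 1.95 Å; the forecast of 2.50 Å for C9-C1 came out 0.55 Å too long. For scale, the finished ring has C9-C4 measuring 1.45 Å at the product end of the path and C9-C1 measuring 1.45 Å.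

How high is the climb? Unless something else is named, an energy here is an electronic energy at PBE0-D3(BJ)/def2-TZVP on geometries from B3LYP-D3(BJ)/def2-SVP in the gas phase, and a barrier is counted from the complex of the two partners.

Counted from the separated molecules, the calculation has a 4.4 kcal/mol barrier in electronic energy above the separated molecules at B3LYP-D3(BJ)/def2-SVP in the gas phase.

The climb we set out to estimate is an 8.0 kcal/mol barrier in electronic energy above the complex of the two partners at PBE0-D3(BJ)/def2-TZVP//B3LYP-D3(BJ)/def2-SVP in the gas phase. On that climb, the blind forecast of 11.0 kcal/mol for the barrier in electronic energy above the complex of the two partners at PBE0-D3(BJ)/def2-TZVP//B3LYP-D3(BJ)/def2-SVP in the gas phase came out 3.0 kcal/mol too high.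

At the far end of the path lies a reaction energy of -56.9 kcal/mol in electronic energy between the minima at the two ends of the path at PBE0-D3(BJ)/def2-TZVP//B3LYP-D3(BJ)/def2-SVP in the gas phase.

What does reaching the saddle point cost each partner? The electronic distortion energy of partner A at B3LYP-D3(BJ)/def2-SVP in the gas phase, 0.6 kcal/mol, is smaller than that of partner B, 7.1 kcal/mol. The contact between them then brings an electronic interaction energy of -3.2 kcal/mol between the two distorted partners at the transition state at B3LYP-D3(BJ)/def2-SVP in the gas phase.

Which pair of frontier orbitals stands closest? The gap from the HOMO of partner A to the LUMO of partner B at B3LYP-D3(BJ)/def2-SVP, 8.5 eV, is larger than the gap from the HOMO of partner B to the LUMO of partner A at B3LYP-D3(BJ)/def2-SVP, 5.4 eV.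

Now we ask how far the electrons and the bonds have moved. Bond orders are Wiberg bond orders in the IAO basis and charges are IAO charges, at B3LYP-D3(BJ)/def2-SVP. Partner B has given up 0.10 e of charge at the transition state, and partner A has taken up 0.10 e of charge at the transition state. In the bonds we read a C9-C4 bond order of 0.35 at the transition state and a C9-C1 bond order of 0.41, beside a C4-C1 bond order of 2.47. C9-C4 stands at 33% of its change in bond order, and C9-C1 stands at 40% of its change in bond order. On average the two forming bonds stand at 37% of their change in bond order, with a synchronicity of 0.90 at the transition state.

The blind forecast that the transition state would be early holds: this is an early transition state. With the geometries unchanged, a better level, ωB97M-V/def2-TZVP, gives this step a barrier of 14.4 kcal/mol above the complex of the two partners and a reaction energy of -47.3 kcal/mol.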